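`CS[C@@]1(C)C[C@@H:5]2[N:1]=[N:9][C@@:6]1(C)[N:3]=[N:4]2`

As drawn, C5 bears one hydrogen and sits next to a methylene group, C6 bears a methyl group, and the carbon next to C6 bears a methyl group and a methylthio group: `CS[C@@]1(C)C[C@@H:5]2[N:1]=[N:9][C@@:6]1(C)[N:3]=[N:4]2>>CS[C@@]1(C)C[CH:5]=[N:1][N:9]=[C:6]1C.[N:4]#[N:3]`. As drawn, from left to right, this step is a retro-Diels-Alder loss of dinitrogen from the bridged adduct of an azine and an alkene or allene. The reactant is a bicycle with C5 and C6 as its bridgeheads, joined by three bridges of two atoms each: one holds N1 and N9, one holds N3 and N4, and one holds the two carbons just named. Each nitrogen bridge is drawn with a nitrogen-nitrogen double bond. C6-N3 and N4-C5 break, which frees the bridge of N3 and N4 as dinitrogen, `[N:4]#[N:3]`, and N3-N4 rises to a triple bond. The other product, `CS[C@@]1(C)C[CH:5]=[N:1][N:9]=[C:6]1C`, is a single six-membered ring. In it, C5-N1 rises to a double bond, C6-N9 rises to a double bond, and N1-N9 drops to a single bond. C5 is now a ring carbon with one hydrogen, and C6 is a ring carbon with a methyl group. Harmonic frequencies, geometries and energies all come from B3LYP-D3(BJ)/def2-SVP, gas phase; both barriers are heights above the reactant at its lowest located minimum; throughout this class one molecule passes through the saddle point. No vibration is ever at rest; what all of them keep at absolute zero is the zero-point energy, and its change enters the barrier. This step's correction, -1.8 kcal/mol, is the barrier with zero-point energy, 7.3 kcal/mol, less the electronic barrier, 9.1 kcal/mol. 562 of this class's steps give a median correction of -1.9 kcal/mol; their middle four fifths span -2.0 kcal/mol to -1.7 kcal/mol; the step told here lies inside that range. Taking 1.9 kcal/mol off the electronic barrier of each of these steps gave the one with zero-point energy to within 0.2 kcal/mol in at least four cases in five: the margin to keep. Tried on this step: 9.1 kcal/mol with 1.9 kcal/mol taken off comes to 7.2 kcal/mol; the calculation gives 7.3 kcal/mol: 0.1 kcal/mol off, inside the margin.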